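How high is the barrier of the step `CCOC(=O)[CH2:9][N+:7]#[C-:4]>>CCOC(=O)[CH2:9][C:4]#[N:7]`, and how does that number move with the level of theory and the medium?

In `[C-:4]#[N+:7][CH2:9]C(=O)OCC` the methylene carbon C9 stands between the carbonyl carbon of the ethyl ester group and N7. N7 carries a formal positive charge and is triple-bonded to the terminal carbon C4, which carries a formal negative charge. In `CCOC(=O)[CH2:9][C:4]#[N:7]` the methylene carbon C9 holds the same ester group but is bonded to C4, and C4 is triple-bonded to N7, now the terminal atom, with neither atom formally charged. The bond C9-C4 forms and the bond C9-N7 breaks in the same step. The ester group and its ethyl part are the same on both sides.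

The forecaster pictured C9 sliding across from N7 to C4 in a single motion. It reasoned that the migrating carbon would have to bridge two atoms with the triple bond disturbed. The forecaster thought that this bridging would be the costly part of the step. The forecaster reasoned that the ester would disfavour positive charge at C9 and could support negative charge there. The forecaster judged that the ester would lower the barrier only slightly against a simple alkyl group. The forecaster expected the step to release energy, since a genuine triple bond between carbon and nitrogen would replace the divalent terminal carbon of the charge-separated starting group.

Numbers can now answer the question. For all of them, what follows is electronic energy at ωB97M-V/def2-TZVP on geometries from B3LYP-D3(BJ)/def2-SVP in the gas phase wherever nothing else is named, with each barrier counted from the reactant at its lowest located minimum. The calculation arrives at a barrier in electronic energy above the reactant at its lowest located minimum at ωB97M-V/def2-TZVP//B3LYP-D3(BJ)/def2-SVP in the gas phase that comes to 38.1 kcal/mol. On the height of the saddle point, the blind forecast of 38.0 kcal/mol for the barrier in electronic energy above the reactant at its lowest located minimum at ωB97M-V/def2-TZVP//B3LYP-D3(BJ)/def2-SVP in the gas phase lies 0.1 kcal/mol under the calculated value and counts as a hit. Beside it stands a reaction energy in electronic energy between the separate, relaxed molecules of the two sides at ωB97M-V/def2-TZVP//B3LYP-D3(BJ)/def2-SVP in the gas phase that comes to -21.3 kcal/mol. The blind forecast of -23.0 kcal/mol for the reaction energy in electronic energy between the separate, relaxed molecules of the two sides at ωB97M-V/def2-TZVP//B3LYP-D3(BJ)/def2-SVP in the gas phase lies 1.7 kcal/mol under the calculated value and counts as a hit.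

The same geometries then serve for a comparison of methods. With the saddle point and the minima on both sides kept as optimised at B3LYP-D3(BJ)/def2-SVP, the barrier in electronic energy above the reactant at its lowest located minimum in the gas phase comes to 43.6 kcal/mol at B3LYP-D3(BJ)/def2-SVP, 40.1 kcal/mol at B3LYP-D3(BJ)/6-31G(d), 40.4 kcal/mol at ωB97X-D/6-311+G(d,p), 40.5 kcal/mol at ωB97X-D/def2-TZVP and 38.1 kcal/mol at ωB97M-V/def2-TZVP. Each entry can also be read as a shift from the level of the geometry. In the first comparison, in electronic energy in the gas phase, the change from B3LYP-D3(BJ)/def2-SVP to B3LYP-D3(BJ)/6-31G(d)//B3LYP-D3(BJ)/def2-SVP lowers the barrier, counted from the reactant at its lowest located minimum, by 3.5 kcal/mol. In the second, in electronic energy in the gas phase, the change from B3LYP-D3(BJ)/def2-SVP to ωB97X-D/6-311+G(d,p)//B3LYP-D3(BJ)/def2-SVP lowers the barrier, counted from the reactant at its lowest located minimum, by 3.2 kcal/mol. In the third, in electronic energy in the gas phase, the change from B3LYP-D3(BJ)/def2-SVP to ωB97X-D/def2-TZVP//B3LYP-D3(BJ)/def2-SVP lowers the barrier, counted from the reactant at its lowest located minimum, by 3.1 kcal/mol.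

The medium is the last thing to vary. Going from the gas phase to a conductor-like polarizable continuum model of acetonitrile at B3LYP-D3(BJ)/def2-SVP, in electronic energy, raises the barrier, counted from the reactant at its lowest located minimum, by 1.8 kcal/mol. The next entry changes the solvent: going from the gas phase to a conductor-like polarizable continuum model of toluene at B3LYP-D3(BJ)/def2-SVP, in electronic energy, moves the barrier, counted from the reactant at its lowest located minimum, by 0.9 kcal/mol, which counts as about the same. The final entry keeps that solvent and changes the model: going from the gas phase to the SMD (solvation model based on density) continuum model of toluene at B3LYP-D3(BJ)/def2-SVP, in electronic energy, moves the barrier, counted from the reactant at its lowest located minimum, by 0.3 kcal/mol, which counts as about the same.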